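In the ether `FC(F)(F)c1cccc(/[CH:5]=[CH:1]/[O:3][CH2:2][CH:7]=[CH2:4])c1`, C5 carries a phenyl ring with a trifluoromethyl group in its meta position, and C5 is joined by a double bond to C1. C1 carries one hydrogen and the ether oxygen O3. On the far side of O3 lies the allyl unit: the methylene C2, then C7, then the terminal methylene C4, with a double bond between C7 and C4. Apart from hydrogen, the aryl ring is the one substituent on this chain of six atoms. The reactant has no stereocentre, and C5 becomes one in the product.

Drawn for the boat path, the change is a Claisen rearrangement, `FC(F)(F)c1cccc(/[CH:5]=[CH:1]/[O:3][CH2:2][CH:7]=[CH2:4])c1>>FC(F)(F)c1cccc([C@@H:5]([CH2:4][CH:7]=[CH2:2])[CH:1]=[O:3])c1`. C5-C4 forms and O3-C2 breaks. C1-O3 rises to a double bond, C2-C7 rises to a double bond, C5-C1 drops to a single bond and C7-C4 drops to a single bond. These bonds change in the same way on both paths of this fork, and the paths go by the shape of the ring of six atoms that the reacting atoms form at the transition state. In the chair transition state they lie roughly as in the chair form of cyclohexane, and in the boat transition state roughly as in its boat form. The chair path leads to `[CH2:2]=[CH:7][CH2:4][C@H:5]([CH:1]=[O:3])c1cccc(C(F)(F)F)c1` and the boat path to `[CH2:2]=[CH:7][CH2:4][C@@H:5]([CH:1]=[O:3])c1cccc(C(F)(F)F)c1`. These two products are mirror images, and the hand drawn at C5 is arbitrary: the ether is achiral, so each path gives both enantiomers.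

The forecaster reasoned that the chair would keep the partial bonds C5-C4 and O3-C2 staggered and the aryl group pseudo-equatorial. It reasoned that the boat would force C1 and C7 toward each other and would eclipse those partial bonds. It thought that the aryl group would be pushed toward the allyl fragment in the boat. The forecaster judged that the trifluoromethyl group would act equally in both shapes. The forecaster expected that the chair path would have the lower barrier by a clear gap and that the size of the aryl group would add to that gap.

Barriers are counted from the reactant at its lowest located minimum; unless something else is named they are given in electronic energy, in the gas phase, at ωB97M-V/def2-TZVP//B3LYP-D3(BJ)/def2-SVP. The order of the two barriers comes first: the blind forecast that the chair path would have the lower barrier holds: the barrier in electronic energy above the reactant at its lowest located minimum at ωB97M-V/def2-TZVP//B3LYP-D3(BJ)/def2-SVP in the gas phase on the boat path, 35.7 kcal/mol, is higher than that on the chair path, 31.6 kcal/mol. The blind forecast of 5.5 kcal/mol for the gap by which the chair path would lie below the other, both barriers taken in electronic energy above the reactant at its lowest located minimum at ωB97M-V/def2-TZVP//B3LYP-D3(BJ)/def2-SVP in the gas phase, came out 1.4 kcal/mol too large, which counts as a hit.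

For this fork, the chair path is favoured over the boat path, of the paths computed, and the barrier in electronic energy above the reactant at its lowest located minimum at ωB97M-V/def2-TZVP//B3LYP-D3(BJ)/def2-SVP in the gas phase of the boat path lies 4.1 kcal/mol above that of the chair path. Each path ends in the same racemic product, and the reaction energy in electronic energy between the separate, relaxed molecules of the two sides at ωB97M-V/def2-TZVP//B3LYP-D3(BJ)/def2-SVP in the gas phase on the chair path, -15.8 kcal/mol, and that on the boat path, -16.2 kcal/mol, are about the same. The small gap between these two values can only come from the conformers computed.

The two saddle points can now be set beside each other. Charges are IAO charges and bond orders are Wiberg bond orders in the IAO basis, at B3LYP-D3(BJ)/def2-SVP. The transition state is central in both paths. The two paths are about the same in the mean share of their change in bond order that the two forming and breaking bonds have made, the charge on C5, the charge on O3, the charge on C2 and the charge on C4, all at the transition state. Within each path the breaking bond and the forming bond can be compared: at the chair transition state, O3-C2 is further along than C5-C4, and O3-C2 is further along than C5-C4 at the boat transition state. A further quantity sets the two saddle points apart: the synchronicity at the chair transition state, 0.66, is larger than that at the boat transition state, 0.58. Finally, the barrier in electronic energy above the reactant at its lowest located minimum at B3LYP-D3(BJ)/def2-SVP in the gas phase on the chair path, 26.2 kcal/mol, is lower than that on the boat path, 29.6 kcal/mol.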